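`CC(=O)[C:1]#[N+:9][N-:5]C.C1C[C:8](=[O:3])C1`

An acetyl group sits on C1 and a methyl group on N5 in `CC(=O)[C:1]#[N+:9][N-:5]C`, while C8 of `C1C[C:8](=[O:3])C1` is doubly bonded to O3 and carries two methylene groups of a four-membered ring. The reaction as drawn is `CC(=O)[C:1]#[N+:9][N-:5]C.C1C[C:8](=[O:3])C1>>CC(=O)[C:1]1=[N:9][N:5](C)[C:8]2(CCC2)[O:3]1`.

The step drawn here, read from left to right, is a 1,3-dipolar cycloaddition of a nitrile imine to a carbonyl group.

In the nitrile imine, the atoms C1, N9 and N5 are bonded in that sequence: C1 is triply bonded to N9, and N9 is singly bonded to N5. The formal charges are plus on N9 and minus on N5. N9 bears no substituent, and the methyl group is the one substituent on N5. The carbonyl carbon of the acetyl group is bonded directly to C1, yet neither that carbon nor its oxygen is among the reacting atoms. In the cyclobutanone, O3 is bonded to C8 alone, and C8 is a member of the four-membered ring.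

Two bonds form. C1-O3 forms between the acetyl-bearing carbon and the carbonyl oxygen of the cyclobutanone, and N5-C8 forms between the methyl-bearing nitrogen and the carbonyl carbon. In the same step, C1-N9 drops to a double bond and O3-C8 drops to a single bond. At the saddle point the reacting atoms form a ring of five atoms.

What is new in `CC(=O)[C:1]1=[N:9][N:5](C)[C:8]2(CCC2)[O:3]1` is a five-membered ring closed by C1-O3 and N5-C8, with neither formal charge remaining. C1 bears the acetyl group beside its double bond to N9, and C8, now bonded to N5 and O3, belongs to both rings.

Both barriers are electronic energies in the gas phase, counted from the separated molecules, on geometries from B3LYP-D3(BJ)/def2-SVP.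

From B3LYP/def2-SVP to B3LYP-D3(BJ)/def2-SVP this step's barrier goes from 9.8 kcal/mol to 2.8 kcal/mol: by -7.0 kcal/mol.

The class's own record, 39 steps computed alike: a median move of -6.7 kcal/mol, eight of ten from -8.2 kcal/mol to -4.3 kcal/mol: this step lies inside that span.

Add the class's median to a barrier at B3LYP/def2-SVP: in eight of ten or more of these steps the sum lay within 2.4 kcal/mol of the barrier at B3LYP-D3(BJ)/def2-SVP; on a next step of the class allow for as much.

This step's own sum, 3.1 kcal/mol, misses its barrier at B3LYP-D3(BJ)/def2-SVP by 0.3 kcal/mol: within the allowance; with nothing added the two barriers lie 7.0 kcal/mol apart; this step is one of the 39 steps counted.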